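At the reactant end of the path, before any bond has started to change, the two molecules still have their drawn structures, and the reaction reads `[CH:3]#[N+:1][NH-:4].CC(C)(C)OC(=O)[CH:7]=[CH2:8]>>CC(C)(C)OC(=O)[C@H:7]1[CH:3]=[N:1][NH:4][CH2:8]1`. The step drawn here, read from left to right, is a 1,3-dipolar cycloaddition of a nitrile imine to an alkene. The nitrile imine `[CH:3]#[N+:1][NH-:4]` is a chain of three heavy atoms, C3, N1 and N4. C3 is a terminal carbon that bears one hydrogen and no other substituent, and a triple bond joins it to N1. N1 is the central atom of the chain; it carries the formal positive charge and has no hydrogen. N4 carries the formal negative charge and one hydrogen, and a single bond joins it to N1. Each end of the chain therefore bears hydrogen alone. The alkene `CC(C)(C)OC(=O)[CH:7]=[CH2:8]` has its double bond between C7 and C8. C7 bears one hydrogen and the ester group, whose carbonyl carbon is bonded directly to C7 and whose single-bonded oxygen carries a tert-butyl group. C8 is a methylene end with no substituent. Among the four atoms that receive new bonds, C7 alone bears a group other than hydrogen. Two bonds form, and they join the ends of the chain to the two alkene carbons. C3-C7 forms between the terminal carbon and the carbon bearing the ester group. N4-C8 forms between the nitrogen bearing hydrogen and the methylene end. No bond is drawn as breaking. C3-N1 drops to a double bond, and C7-C8 drops to a single bond. The N1-N4 bond is drawn single on both sides. The product `CC(C)(C)OC(=O)[C@H:7]1[CH:3]=[N:1][NH:4][CH2:8]1` has a five-membered ring that runs through C7, C3, N1, N4 and C8, and it shows no formal charges. In that ring C3 still bears its hydrogen, N4 still bears its hydrogen, and C7 bears the ester group and is drawn as a stereocentre. At the saddle point the reacting atoms form a ring of five atoms, and the ester carbonyl group there is s-cis to the reacting C7-C8 double bond. At B3LYP-D3(BJ)/def2-SVP in the gas phase: electronic energies, counted from the complex of the two partners; a bond's progress is the share made of its change in Wiberg bond order between the path's two ends. 9.3 kcal/mol up to the saddle point, -52.8 kcal/mol from end to end of the path. The saddle point has C3-C7 at 2.39 Å (bond order 0.22) and N4-C8 at 2.28 Å (bond order 0.28). 25%: so far, on the mean, the two forming bonds have come at the saddle point; over 273 steps of the class, computed alike, the median is 23%, and the middle eight tenths run from 19% to 26%: this step lies at the upper edge of that span, within a point of its end. Up to a reaction energy of -56.0 kcal/mol, their median, these steps make up the more downhill half, with saddle points at a median of 22%; the other half at 25%: in this class the bonds have come less far at the saddle points of the more downhill steps; this step is of the less downhill half. Beside two other classes computed alike, from the most downhill on, each with its median reaction energy and the median of how far the bonds have come at its saddle points: this step's class, 273 steps: -56.0 kcal/mol, 23%; a [2+2] cycloaddition of a ketene with a carbonyl compound to a beta-lactone, 342 steps: -30.7 kcal/mol, 34%; an ester pyrolysis (syn elimination of an acid from a carboxylic or carbonic ester), 54 steps: +9.6 kcal/mol, 53%. A next step of this step's class has 4 points to allow for around the class's median: eight of ten or more of its steps keep within that; less far the more downhill that next step is.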